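As drawn, `CC[C@@H]1[C@@H](C(=O)OC)[C@H:6]2[N:7]=[N:1][C@@H:2]1[CH:9]=[N:5]2>>CC[C@@H]1[C@@H](C(=O)OC)[CH:6]=[N:5][CH:9]=[CH:2]1.[N:1]#[N:7]` carries a methyl ester group on the ring carbon next to C6 and an ethyl group on the ring carbon next to C2. The step drawn here, read from left to right, is a retro-Diels-Alder loss of dinitrogen from the bridged adduct of an azine and an alkene or allene. The reactant, `CC[C@@H]1[C@@H](C(=O)OC)[C@@H:6]2[N:5]=[CH:9][C@H:2]1[N:1]=[N:7]2`, is a bicyclic molecule with C2 and C6 as its two bridgeheads, each bearing one hydrogen. Three bridges of two atoms each run between these bridgeheads: N1 and N7, joined by a double bond; C9 and N5, also joined by a double bond; and the two carbons bearing the ethyl and ester groups. Any two of the bridges make up a six-membered ring. The product side holds two molecules. One is `CC[C@H]1[CH:2]=[CH:9][N:5]=[CH:6][C@@H]1C(=O)OC`, a single six-membered ring of five carbons and one nitrogen, N5. The other is dinitrogen, `[N:1]#[N:7]`, made up of N1 and N7. C2-N1 breaks, and N7-C6 breaks. No bond joins two atoms that stood apart in the reactant. N1-N7 rises to a triple bond. C2-C9 rises to a double bond, and C6-N5 rises to a double bond. N5-C9 drops to a single bond. C2 and C6 are stereocentres in the reactant; each is a doubly bonded carbon bearing one hydrogen in the ring product. In this class one molecule becomes two; the two reaction energies told here are taken between the separate, relaxed molecules of the two sides, as the product side's energy less the reactant side's; the level is B3LYP-D3(BJ)/def2-SVP in the gas phase, for geometries and harmonic frequencies too. This step has an electronic reaction energy of -28.9 kcal/mol; with zero-point energy it stands at -33.1 kcal/mol: a correction of -4.2 kcal/mol. Every vibration keeps some energy even at absolute zero, its zero-point energy; where one molecule splits, some of its vibrations turn into translation and rotation of the two parts, which takes from the product side's zero-point energy. Whatever the class, over 8,144 computed steps in which one molecule becomes two, the largest with 24 non-hydrogen atoms, the median correction is -3.8 kcal/mol, four in five from -5.0 kcal/mol to -2.4 kcal/mol; without a class to go by, the estimate is the electronic reaction energy less 3.8 kcal/mol, give or take 1.4 kcal/mol. In this one class 538 steps are counted: median correction -4.1 kcal/mol, four fifths of them between -4.4 kcal/mol and -3.8 kcal/mol; this step lies inside that range. With the class known, take 4.1 kcal/mol off a further step's electronic reaction energy to get the one with zero-point energy, with a margin of 0.3 kcal/mol (how far that range reaches from its median); both margins are on the correction between the two kinds of energy, neither on the level's own error. For this step the count of molecules alone leads to -32.7 kcal/mol, the calculation to -33.1 kcal/mol: a gap of 0.4 kcal/mol, inside the count's margin of 1.4 kcal/mol. With the class's median instead, -28.9 kcal/mol less 4.1 kcal/mol makes -33.0 kcal/mol, 0.1 kcal/mol away from the computed -33.1 kcal/mol, inside the class's margin of 0.3 kcal/mol; here the class's rule comes nearer.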